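What barrier belongs to the step `C1(C)(C2[C@](CCC1=O)(C(=C(C(C=2O)=O)C)CC[C@]1(C[C@@H](OCC)OC1)[OH:7])C)C.c1[n+:8](ccc(N(C)C)c1)[C:3](C)=O.C([O-:9])(=O)C>>C(O[C@H]1OC[C@](CCC2=C(C)C(C(O)=C3C(C)(C(CC[C@@]32C)=O)C)=O)([O:7][C:3](=O)C)C1)C.[OH:9]C(=O)C.c1[n:8]ccc(N(C)C)c1`, and how long are O7-C3 and C3-N8 at its transition state?

The forecaster pictured the reactants in the gas phase as a tight ion pair. It reasoned that the acetate would be held close to the positively charged ring by strong Coulomb stabilisation. The forecaster was given the drawings, the bonds that change, the method and the questions, but no number. It expected part of that stabilisation to be surrendered as charge was neutralised. The forecaster argued that proton transfer to the acetate would make O7 strongly nucleophilic. It reasoned that this should lower the barrier. Against this, the forecaster judged that a fully substituted carbinol oxygen would approach C3 at a cost. It assumed that the ordered arrangement of three components would require reorganising the ion pair. The forecaster concluded that the barrier should come from the balance of these factors.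

For the geometry, the forecaster thought the carbon-nitrogen bond of the acetyl dimethylaminopyridinium long and weak. It expected that bond to stretch substantially as the carbonyl carbon pyramidalised. The forecaster argued that the good leaving group would depart readily once the oxygen had engaged. It expected O7-C3 to be fairly advanced at the saddle point. It expected that bond to remain beyond a normal ester single bond.

What happens here is an acyl transfer from an acyl pyridinium ion to an alcohol, with a carboxylate taking the proton.

In the drawn reactants, C3 is the acetyl carbon bonded to N8, and N8 bears the formal positive charge of its ring. The substrate carries its hydroxyl group on a carbon of a five-membered ring. O9 bears the negative charge of the acetate. O7-C3 and H7-O9 form, while C3-N8 and O7-H7 break.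

The origin of both geometries and energies is a neural network potential, OrbMol v2. The potential imitates ωB97M-V with def2-TZVPD. A small network taught on like steps at the potential's target DFT level adjusted the electronic energies and left the geometries unchanged. Gas-phase electronic energy is meant, measured from the reactant-side minimum; in that minimum the molecules form a single complex.

This step has a 13.7 kcal/mol barrier. The blind guess of 14.0 kcal/mol for the barrier lies 0.3 kcal/mol over the calculated value. For the balance of the whole step, the calculation shows a -10.4 kcal/mol reaction energy between the path's two minima, where the products stay together as one complex. One arrangement and conformer of the partners was followed, and a lower one is not ruled out.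

Now the geometry, beginning with the proton. Its bond to the alcohol oxygen appears as O7-H7 measuring 1.00 Å at the reactant end and O7-H7 measuring 1.34 Å in the transition structure. On the acetate side, the optimised structures show H7-O9 of length 1.11 Å in the transition structure and H7-O9 measuring 0.99 Å at the product end. GFN2-xTB gave the Wiberg bond orders. The proton's two bonds carry a bond order of 0.27 for O7-H7 at the transition state and a bond order of 0.56 for H7-O9.

The new ester bond shows an O7-C3 length of 1.34 Å in the path's last minimum. The same pair of atoms has a bond order of 0.32 for O7-C3 in the transition state and O7-C3 measuring 2.00 Å at the transition state. The guess of 1.75 Å for O7-C3 is 0.25 Å shorter than the calculated value.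

The bond to the pyridine nitrogen remains to be read. It carries a bond order of 0.84 for C3-N8. Its length appears as C3-N8 measuring 1.45 Å at the start of the path and C3-N8 measuring 1.51 Å in the transition structure. The forecast of 1.90 Å for C3-N8 is 0.39 Å longer than the calculated value. The electronic energies include no zero-point energy, and a hydrogen moves in this step. A hydrogen bond that is not drawn joins the former H7 to a carbonyl oxygen (one bond from C3) at the end. At the end of this path the pyridine has left the carbon; a shallow tetrahedral adduct on the way is not ruled out at the reference level.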